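The bonds to make in `C=CC[N+:3](=[CH2:1])[O-:9].FC(F)(F)[C:8]#[CH:7]>>C=CC[N:3]1[CH2:1][C:8](C(F)(F)F)=[CH:7][O:9]1` are C1-C8 and O9-C7, and no bond has to break outright. The step drawn here, read from left to right, is a 1,3-dipolar cycloaddition of a nitrone to an alkyne. Now the structures, atom by atom, for later me. The left-hand molecule is the nitrone: C1 is a methylene end with two hydrogens, double-bonded to N3. N3 carries the formal plus charge, an allyl group and O9; O9 carries the formal minus charge and nothing else. The allyl group is attached through its saturated carbon, and its terminal carbon-carbon double bond lies outside the reacting atoms, drawn the same on both sides of the arrow. The right-hand molecule is a terminal alkyne: C7 holds the one hydrogen, and C8 holds the trifluoromethyl group with its three fluorines. The pairing as drawn: the methylene carbon C1 meets the substituted carbon C8, and the oxygen O9 meets the hydrogen-bearing carbon C7. C1-N3 drops to a single bond, and the triple bond C8-C7 becomes a double bond. N3-O9 is drawn single on both sides. At the saddle point the reacting atoms form a ring of five atoms. The product carries a new five-membered ring of N3, C1, C8, C7 and O9 and has no formal charges: N3 bears the allyl group, C1 is a ring methylene, C8 bears the trifluoromethyl group and C7 its hydrogen, with the double bond between those two carbons. Gas phase, electronic energies, barriers from the complex of the two partners; the geometries come from B3LYP-D3(BJ)/def2-SVP. From the separated molecules this step's barrier at B3LYP-D3(BJ)/def2-SVP reads 1.1 kcal/mol; they first bind to a complex 8.2 kcal/mol below them, and from that complex the barriers here are counted. The depth of the complex is no sharp number here: in a double-zeta basis close partners borrow each other's basis functions, and that lowers both the complex and the transition state by a few kcal/mol against the separated molecules. At B3LYP-D3(BJ)/def2-SVP this step's barrier is 9.3 kcal/mol, at B3LYP-D3(BJ)/def2-TZVP 11.7 kcal/mol: a move by +2.4 kcal/mol. Eight of ten of the 230 steps of its class computed alike show a move between +1.3 kcal/mol and +2.6 kcal/mol, with a median of +2.1 kcal/mol: this step lies inside that span. Add the class's median to a barrier at B3LYP-D3(BJ)/def2-SVP: in eight of ten or more of these steps the sum lay within 0.8 kcal/mol of the barrier at B3LYP-D3(BJ)/def2-TZVP; on a next step of the class allow for as much. On this step itself 9.3 kcal/mol with the median added gives 11.4 kcal/mol, 0.3 kcal/mol from the 11.7 kcal/mol at B3LYP-D3(BJ)/def2-TZVP: within that allowance; with nothing added the two barriers lie 2.4 kcal/mol apart; this step is one of the 230 steps counted.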